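Which bonds change in `COC(=O)O[C:3]1=[CH:6][C@:2](C)([C:1](C)=O)[CH:7]=[CH:4]1>>COC(=O)O[C:3]1=[CH:4][CH:7]=[C:2](C)[C@H:6]1[C:1](C)=O`, and what does each reacting atom carry on either side of the arrow?

One bond has to be made, C1-C6, and one has to be broken, C1-C2. The step drawn here, read from left to right, is a [1,5]-sigmatropic shift of an acyl group around a cyclopentadiene ring.

Start with the reactant. Its ring has five carbons, in the order C2, C6, C3, C4, C7, and the ring closes from C7 back to C2. C6-C3 and C4-C7 are its two double bonds. C2 is the one saturated ring atom, a stereocentre with four carbon neighbours: C6 and C7 in the ring, a methyl group, and the acetyl group. C1 is the carbonyl carbon of that acetyl group, and it carries a methyl group and the carbonyl oxygen on both sides of the arrow. C6, C7 and C4 each bear one hydrogen. C3 bears a methyl carbonate group, joined through oxygen. C6 is the ring neighbour of C2 that also touches C3, and this is the atom that receives the acetyl group.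

The double bonds of the ring change places in the same step: C6-C3 drops to a single bond, C4-C7 drops to a single bond, C2-C7 rises to a double bond, and C3-C4 rises to a double bond.

The product has C6 as its saturated ring atom and new stereocentre, bearing the acetyl group and one hydrogen. C2 keeps its methyl group on the new double bond to C7, and C3 keeps its carbonate oxygen on the new double bond to C4.

Barriers from the reactant at its lowest located minimum, in electronic energy, in the gas phase, on geometries optimised at B3LYP-D3(BJ)/def2-SVP. This step's barrier reads 26.4 kcal/mol at B3LYP/def2-SVP and 26.5 kcal/mol at B3LYP-D3(BJ)/def2-SVP, a move by +0.1 kcal/mol. That move has a median of +0.4 kcal/mol in its class (136 steps computed alike) and runs from -0.3 kcal/mol to +1.2 kcal/mol in eight of ten: this step lies inside that span. The class's median move, +0.4 kcal/mol, is small: what counts on a next step of this class computed alike is the allowance: the barrier at B3LYP/def2-SVP with the median added came within 0.8 kcal/mol of the barrier at B3LYP-D3(BJ)/def2-SVP in eight of ten or more of these steps. For this step too the sum came within the allowance: 26.8 kcal/mol, 0.3 kcal/mol from its barrier at B3LYP-D3(BJ)/def2-SVP; with nothing added the two barriers lie 0.1 kcal/mol apart; this step is itself among the 136 steps counted.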